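`c1ccc([N+:9](=[CH2:2])[O-:8])cc1.N#CC[CH:5]=[CH2:1]`

Look at the ring of atoms in which the bonds change. At the saddle point the reacting atoms form a ring of five: C2, N9 and O8 from `c1ccc([N+:9](=[CH2:2])[O-:8])cc1`, C1 and C5 from `N#CC[CH:5]=[CH2:1]`. The approach is endo. In the drawn structures N9 carries a positive formal charge, O8 a negative one, and C2 is a methylene end joined to N9 by a double bond. The second molecule has a terminal double bond, C1-C5, and C5 carries the methylene group that leads on to the cyano group.

What has to happen? C2-C1 forms and O8-C5 forms. C2-N9 drops to a single bond, and C1-C5 drops to a single bond. Both formal charges are gone in the product `N#CC[C@@H:5]1[O:8][N:9](c2ccccc2)[CH2:2][CH2:1]1`, and the phenyl group stays on N9 throughout.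

Where do the structures come from? The saddle point and the minima on both sides were optimised at B3LYP-D3(BJ)/def2-SVP in the gas phase. Every other level you will meet today is a single point on those structures. Before any energy, note the convention: energies are given in electronic energy at B3LYP-D3(BJ)/def2-SVP in the gas phase, unless something else is named, and a barrier is counted from the separated molecules.

Now the questions. How high is the barrier to this ring closure? How far does that number differ when you name another level? What does the reaction energy come to at each level?

Take the shifts first, one level at a time. Set against B3LYP-D3(BJ)/def2-SVP, B3LYP/6-31G(d)//B3LYP-D3(BJ)/def2-SVP raises the barrier, counted from the separated molecules, by 9.5 kcal/mol, both in electronic energy in the gas phase. For the next level, set against B3LYP-D3(BJ)/def2-SVP, B3LYP/def2-SVP//B3LYP-D3(BJ)/def2-SVP raises the barrier, counted from the separated molecules, by 9.6 kcal/mol, both in electronic energy in the gas phase. Then, set against B3LYP-D3(BJ)/def2-SVP, B3LYP-D3(BJ)/def2-TZVP//B3LYP-D3(BJ)/def2-SVP raises the barrier, counted from the separated molecules, by 5.3 kcal/mol, both in electronic energy in the gas phase. To finish the round, set against B3LYP-D3(BJ)/def2-SVP, M06-2X/def2-TZVP//B3LYP-D3(BJ)/def2-SVP raises the barrier, counted from the separated molecules, by 7.3 kcal/mol, both in electronic energy in the gas phase.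

And the barriers themselves? You start from the geometry's own level, where the calculation finds a barrier of 2.2 kcal/mol in electronic energy above the separated molecules at B3LYP-D3(BJ)/def2-SVP in the gas phase. The single points then yield a barrier of 11.7 kcal/mol in electronic energy above the separated molecules at B3LYP/6-31G(d)//B3LYP-D3(BJ)/def2-SVP in the gas phase. Next you have a barrier of 11.8 kcal/mol in electronic energy above the separated molecules at B3LYP/def2-SVP//B3LYP-D3(BJ)/def2-SVP in the gas phase. After that comes a barrier of 7.5 kcal/mol in electronic energy above the separated molecules at B3LYP-D3(BJ)/def2-TZVP//B3LYP-D3(BJ)/def2-SVP in the gas phase. The remaining level has a barrier of 9.5 kcal/mol in electronic energy above the separated molecules at M06-2X/def2-TZVP//B3LYP-D3(BJ)/def2-SVP in the gas phase.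

What of the reaction energies? They come in the same order of levels. For the closed ring the computed value is a reaction energy of -38.7 kcal/mol in electronic energy between the separate, relaxed molecules of the two sides at B3LYP-D3(BJ)/def2-SVP in the gas phase. Write beside it a reaction energy of -32.8 kcal/mol in electronic energy between the separate, relaxed molecules of the two sides at B3LYP/6-31G(d)//B3LYP-D3(BJ)/def2-SVP in the gas phase. The third entry is a reaction energy of -31.8 kcal/mol in electronic energy between the separate, relaxed molecules of the two sides at B3LYP/def2-SVP//B3LYP-D3(BJ)/def2-SVP in the gas phase. Then you get a reaction energy of -31.1 kcal/mol in electronic energy between the separate, relaxed molecules of the two sides at B3LYP-D3(BJ)/def2-TZVP//B3LYP-D3(BJ)/def2-SVP in the gas phase. Your closing entry is a reaction energy of -39.8 kcal/mol in electronic energy between the separate, relaxed molecules of the two sides at M06-2X/def2-TZVP//B3LYP-D3(BJ)/def2-SVP in the gas phase.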